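How high is the barrier of the step `c1ccc([N+:5](=[CH2:4])[O-:2])cc1.C/[CH:6]=[CH:1]/C>>C[C@H:6]1[CH2:4][N:5](c2ccccc2)[O:2][C@@H:1]1C` at each level of theory, and how far does the number differ from level to level?

Two bonds have to be made, C4-C6 and O2-C1. No bond is broken outright: C4-N5 drops to a single bond, and C6-C1 drops to a single bond. As drawn, from left to right, this step is a 1,3-dipolar cycloaddition of a nitrone to an alkene. In the drawn product, C1, O2, N5, C4 and C6 make up a five-membered ring, with the phenyl ring on N5 and a methyl group on each of C1 and C6.

The calculation locates a saddle point at which the reacting atoms form a ring of five atoms. This saddle point and the minima on both sides were optimised at B3LYP-D3(BJ)/def2-SVP, and every other level is a single point on those geometries. Two questions are open. What barrier does each level assign to this saddle point? And how far does each single point stand from the value at the level of the optimisation?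

The setting, unless another is named: electronic energy, B3LYP-D3(BJ)/def2-SVP, the gas phase, with a barrier measured from the separated molecules. The reference value for the step is a barrier of 6.2 kcal/mol at B3LYP-D3(BJ)/def2-SVP in the gas phase, in electronic energy, above the separated molecules. The first single point comes to a barrier of 10.9 kcal/mol at B3LYP-D3(BJ)/def2-TZVP//B3LYP-D3(BJ)/def2-SVP in the gas phase, in electronic energy, above the separated molecules. The second yields a barrier of 8.7 kcal/mol at M06-2X/6-31G(d)//B3LYP-D3(BJ)/def2-SVP in the gas phase, in electronic energy, above the separated molecules. The third single point gives a barrier of 12.8 kcal/mol at M06-2X/def2-TZVP//B3LYP-D3(BJ)/def2-SVP in the gas phase, in electronic energy, above the separated molecules. The fourth and last of them arrives at a barrier of 12.3 kcal/mol at ωB97M-V/def2-TZVP//B3LYP-D3(BJ)/def2-SVP in the gas phase, in electronic energy, above the separated molecules.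

Now the reaction energies, in the same sequence of levels. The reference for the closing of the ring is a -37.5 kcal/mol reaction energy at B3LYP-D3(BJ)/def2-SVP in the gas phase, in electronic energy, between the separate, relaxed molecules of the two sides. The first single point yields a -29.8 kcal/mol reaction energy at B3LYP-D3(BJ)/def2-TZVP//B3LYP-D3(BJ)/def2-SVP in the gas phase, in electronic energy, between the separate, relaxed molecules of the two sides. From the second comes a -45.7 kcal/mol reaction energy at M06-2X/6-31G(d)//B3LYP-D3(BJ)/def2-SVP in the gas phase, in electronic energy, between the separate, relaxed molecules of the two sides. The third has a -38.8 kcal/mol reaction energy at M06-2X/def2-TZVP//B3LYP-D3(BJ)/def2-SVP in the gas phase, in electronic energy, between the separate, relaxed molecules of the two sides. The fourth has a -40.0 kcal/mol reaction energy at ωB97M-V/def2-TZVP//B3LYP-D3(BJ)/def2-SVP in the gas phase, in electronic energy, between the separate, relaxed molecules of the two sides.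

That leaves the distance of each barrier from the reference value. For the first single point, with B3LYP-D3(BJ)/def2-SVP as the reference, B3LYP-D3(BJ)/def2-TZVP//B3LYP-D3(BJ)/def2-SVP gives a barrier, counted from the separated molecules, that is 4.7 kcal/mol higher, in electronic energy in the gas phase. For the second, with B3LYP-D3(BJ)/def2-SVP as the reference, M06-2X/6-31G(d)//B3LYP-D3(BJ)/def2-SVP gives a barrier, counted from the separated molecules, that is 2.5 kcal/mol higher, in electronic energy in the gas phase. For the third, with B3LYP-D3(BJ)/def2-SVP as the reference, M06-2X/def2-TZVP//B3LYP-D3(BJ)/def2-SVP gives a barrier, counted from the separated molecules, that is 6.6 kcal/mol higher, in electronic energy in the gas phase. And for the fourth, with B3LYP-D3(BJ)/def2-SVP as the reference, ωB97M-V/def2-TZVP//B3LYP-D3(BJ)/def2-SVP gives a barrier, counted from the separated molecules, that is 6.1 kcal/mol higher, in electronic energy in the gas phase.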